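Study notes, one cycloaddition, to reread later. Start from the drawing: `Br/[CH:2]=[CH:5]/[CH:6]=[CH2:7].C[C:8](C=O)=[CH2:1]>>C[C@:8]1(C=O)[C@@H:2](Br)[CH:5]=[CH:6][CH2:7][CH2:1]1`. On the four-carbon chain, C2 carries the bromine, C5 and C6 are the inner carbons, and C7 is a bare methylene end. On the other molecule, C8 carries a methyl group and a formyl group, and C1 is a bare methylene end. The step drawn here, read from left to right, is a Diels-Alder reaction. C7-C1 forms and C2-C8 forms, so two new bonds close the ring. The product ring is six-membered: C8, C2, C5, C6, C7 and C1. C6-C5 rises to a double bond. C7-C6 drops to a single bond, C5-C2 drops to a single bond, and C1-C8 drops to a single bond. At the transition state the reacting atoms form a ring of six atoms, endo with the formyl group as reference, and the carbonyl group on C8 is s-cis.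

What would one guess from the structures alone? The forecaster judged C2-C8 to be the crux of the step. It reasoned that the methyl group on C8 and the bromine on C2 should both add to the cost at the transition state. It expected a barrier above that of the same reaction without those two substituents. The forecaster reasoned that turning two pi bonds into two sigma bonds in a new six-membered ring should be strongly downhill. It expected the new quaternary center beside the bromine-bearing carbon to give back some of that energy.

Time for energies. The setting, unless another is named: electronic energy, ωB97M-V/def2-TZVP//B3LYP-D3(BJ)/def2-SVP, the gas phase, with a barrier measured from the separated molecules. The saddle point stands at a barrier that comes to 18.5 kcal/mol above the separated molecules, in electronic energy at ωB97M-V/def2-TZVP//B3LYP-D3(BJ)/def2-SVP in the gas phase. The blind forecast of 23.0 kcal/mol for the barrier in electronic energy above the separated molecules at ωB97M-V/def2-TZVP//B3LYP-D3(BJ)/def2-SVP in the gas phase was 4.5 kcal/mol too high.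

Where does the count start? The two partners can also be taken as a complex, and from that minimum the calculation has a barrier that comes to 17.7 kcal/mol above the complex of the two partners, in electronic energy at ωB97M-V/def2-TZVP//B3LYP-D3(BJ)/def2-SVP in the gas phase. For the two zeros on the geometry's own footing, the barrier in electronic energy at B3LYP-D3(BJ)/def2-SVP in the gas phase counted from the complex of the two partners and that counted from the separated molecules lie 0.9 kcal/mol apart, which counts as about the same. Keep basis-set superposition in mind: with a double-zeta basis, partners that sit close use each other's basis functions, so the complex and the saddle point both come out a few kcal/mol too low relative to the separated molecules.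

Next, keep the structures fixed and swap the method. One set of structures, the saddle point and the minima on both sides as optimised at B3LYP-D3(BJ)/def2-SVP, gives a barrier in electronic energy above the separated molecules in the gas phase of 10.6 kcal/mol at B3LYP-D3(BJ)/def2-SVP, 21.7 kcal/mol at B3LYP/6-31G(d), 10.6 kcal/mol at B3LYP-D3(BJ)/6-31G(d), 15.0 kcal/mol at B3LYP-D3(BJ)/def2-TZVP and 18.5 kcal/mol at ωB97M-V/def2-TZVP. Now the shifts, one comparison at a time. With B3LYP-D3(BJ)/def2-SVP as the reference, B3LYP/6-31G(d)//B3LYP-D3(BJ)/def2-SVP gives a barrier, counted from the separated molecules, that is 11.1 kcal/mol higher, in electronic energy in the gas phase. Then, from B3LYP-D3(BJ)/def2-SVP to B3LYP-D3(BJ)/6-31G(d)//B3LYP-D3(BJ)/def2-SVP the barrier, counted from the separated molecules, moves by 0.0 kcal/mol: the two values count as about the same; both barriers are in electronic energy in the gas phase. The third comparison: with B3LYP-D3(BJ)/def2-SVP as the reference, B3LYP-D3(BJ)/def2-TZVP//B3LYP-D3(BJ)/def2-SVP gives a barrier, counted from the separated molecules, that is 4.4 kcal/mol higher, in electronic energy in the gas phase.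

Finally, where the step leads. The step lands at a -44.2 kcal/mol reaction energy between the separate, relaxed molecules of the two sides, in electronic energy at ωB97M-V/def2-TZVP//B3LYP-D3(BJ)/def2-SVP in the gas phase. The blind forecast of -33.0 kcal/mol for the reaction energy in electronic energy between the separate, relaxed molecules of the two sides at ωB97M-V/def2-TZVP//B3LYP-D3(BJ)/def2-SVP in the gas phase was 11.2 kcal/mol too high. The path itself spans a -44.0 kcal/mol reaction energy between the minima at the two ends of the path, in electronic energy at ωB97M-V/def2-TZVP//B3LYP-D3(BJ)/def2-SVP in the gas phase. Its counterpart is a -40.6 kcal/mol reaction energy between the minima at the two ends of the path, in electronic energy at B3LYP-D3(BJ)/def2-SVP in the gas phase.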